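Two small molecules meet in this case, and their substituents can be read straight off the drawing. The ketene `C[C:8](=[C:6]=O)C(C)C` has a terminal carbon, C8, that carries a methyl group and an isopropyl group. C8 is double-bonded to the central carbon C6, and C6 carries the carbonyl oxygen and no other substituent. The aldehyde `C[CH:3]=[O:4]` has a carbonyl carbon, C3, that carries a methyl group and a hydrogen, and its oxygen is O4. The product `CC(C)[C@@:8]1(C)[C:6](=O)[O:4][C@@H:3]1C` contains a four-membered ring. In that product C8 keeps its methyl and isopropyl groups, C3 keeps its methyl group and its hydrogen, and C6 keeps its carbonyl oxygen. O4, the former aldehyde oxygen, now stands in the ring between C6 and C3, and both C8 and C3 are drawn as stereocentres. Two bonds form, C8-C3 and C6-O4. C8-C6 drops to a single bond, and C3-O4 drops to a single bond.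

From these structures the forecaster reasoned that O4 should attack the electrophilic C6 and that C8 would then close onto C3. The forecaster pictured a saddle point with the carbon-oxygen bond mostly made and the carbon-carbon bond still long. The forecaster judged that transition state central. The forecaster expected the two bonds to form in sequence, and it concluded that the path would run in two stages. The forecaster thought the uncatalysed ring closure a demanding thermal process, and it expected a barrier to match.

The path can now be followed from the reactant end, and a convention comes first: what follows is electronic energy at B3LYP-D3(BJ)/def2-SVP in the gas phase wherever nothing else is named, with each barrier counted from the complex of the two partners. For the bonds, charges are IAO charges and bond orders are Wiberg bond orders in the IAO basis. The atoms to look at are the two pairs that must bond, C8 with C3 and C6 with O4. In the calculation, at 1% of the stretch of the path in which the bonds change the electronic energy at B3LYP-D3(BJ)/def2-SVP in the gas phase is 15.6 kcal/mol above the complex of the two partners, with C8-C3 at 2.77 Å (bond order 0.03), C6-O4 at 2.22 Å (0.09).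

Where on this stretch does the saddle point lie? The transition state comes at 29% of the stretch of the path in which the bonds change. How high is it? The calculation gives for the climb to this point a barrier in electronic energy above the complex of the two partners at B3LYP-D3(BJ)/def2-SVP in the gas phase that comes to 27.0 kcal/mol. Beside that figure stands a barrier in electronic energy above the complex of the two partners at ωB97M-V/def2-TZVP//B3LYP-D3(BJ)/def2-SVP in the gas phase that comes to 30.5 kcal/mol. The blind forecast of 30.0 kcal/mol for the barrier in electronic energy above the complex of the two partners at B3LYP-D3(BJ)/def2-SVP in the gas phase was 3.0 kcal/mol too high.

The geometry of the same saddle point is the next thing to examine, with the same two atom pairs in view. At 29% of the stretch of the path in which the bonds change the electronic energy at B3LYP-D3(BJ)/def2-SVP in the gas phase is 27.0 kcal/mol above the complex of the two partners, with C8-C3 at 2.48 Å (bond order 0.27), C6-O4 at 1.70 Å (0.51). Setting the two new bonds side by side there, at the transition state, C8-C3 is less advanced than C6-O4. The blind forecast that the transition state would be central does not hold: judged by how far the bond changes have come, the transition state is early.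

What of the sequence of the two bonds over the whole stretch? C6-O4 reaches half of its change at 30% of the stretch of the path in which the bonds change, and C8-C3 reaches half of its change at 43% of that stretch. The blind forecast that C6-O4 would change before C8-C3 along the path has the numbers leaning in its favour: they put C6-O4 ahead, though not by enough on every measure for a firm call.

Toward the product end, the ring of the product is the structure to watch, and the same two distances describe it. At 75% of the stretch of the path in which the bonds change the electronic energy at B3LYP-D3(BJ)/def2-SVP in the gas phase is 7.5 kcal/mol above the complex of the two partners, with C8-C3 at 1.86 Å (bond order 0.80), C6-O4 at 1.39 Å (0.95).

There remains the shape of the whole path. The blind forecast that the path would run in two stages does not hold: along the path the bonds change in one stage.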